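The hydroxyl group of methanol, `[CH3:6][OH:1]`, holds O1 and H1, and the carbon joined to it, C6, is a methyl carbon with three hydrogens, of which H6 is the one that moves. Methanol brings no substituent to C6 beyond these hydrogens. In the partner, `COC(C[CH:5]=[O:2])OC`, the reacting atoms are the aldehyde carbon C5 and its oxygen O2. C5 bears one hydrogen of its own and a methylene group, and that methylene group is joined to a carbon holding two methoxy groups, the centre of a dimethyl acetal. This acetal carbon stands one atom away from C5, and it carries no labelled atom. The whole change as drawn is `[CH3:6][OH:1].COC(C[CH:5]=[O:2])OC>>[CH2:6]=[O:1].COC(C[CH2:5][OH:2])OC`. The step drawn here, read from left to right, is an uncatalysed transfer of two hydrogens from an alcohol to a carbonyl group.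

Each moving hydrogen is named for the atom it starts on. H1 leaves O1 and arrives at O2, while H6 leaves C6 and arrives at C5. The hydrogen taken from oxygen thus ends on oxygen, and the hydrogen taken from carbon ends on carbon. Two bonds form, H6-C5 and H1-O2, and two break, H6-C6 and O1-H1. C6-O1 rises to a double bond, and methanol becomes formaldehyde, `[CH2:6]=[O:1]`, in which C6 keeps two hydrogens. C5-O2 drops to a single bond, and the aldehyde becomes the primary alcohol `COC(C[CH2:5][OH:2])OC`, in which C5 bears two hydrogens, the former H6 among them, and O2 bears the former H1. The methylene group, the acetal carbon and both methoxy groups stand unchanged on the two sides of the equation. The equation holds these two reactants and these two products alone, with no third molecule on either side. One molecule gives up two hydrogens from neighbouring atoms, C6 and O1, and the other takes them up on neighbouring atoms, C5 and O2. At the saddle point between these two ends, how far have the four forming and breaking bonds come?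

A bond's progress is the share made of its change in Wiberg bond order from end to end of the path; the energies, electronic, in the gas phase, at B3LYP-D3(BJ)/def2-SVP, count from the complex of the two partners. The step has a barrier of 30.4 kcal/mol and a reaction energy of +6.2 kcal/mol. At the saddle point H6-C5 measures 1.34 Å (bond order 0.47), H1-O2 measures 1.18 Å (bond order 0.45), H6-C6 measures 1.35 Å (bond order 0.47) and O1-H1 measures 1.20 Å (bond order 0.43). At the saddle point the four forming and breaking bonds have come 51% of their way on the mean; its class, 125 steps computed alike, has a median of 51%, with eight of ten from 48% to 53%: this step lies inside that span. Halved at the median of their reaction energies, +6.0 kcal/mol, these steps show a median of 50% at the saddle points of the less uphill half and of 52% in the other half: in this class the bonds have come less far at the saddle points of the less uphill steps; this step is of the more uphill half. Beside two other classes computed alike, from the most downhill on, each with its median reaction energy and the median of how far the bonds have come at its saddle points: 168 steps of the kind a 1,3-dipolar cycloaddition of a nitrile ylide to an alkene: -61.8 kcal/mol, 23%; 31 steps of the kind a haloboration of an alkyne, boron and the halogen adding to one side over four centres: -13.0 kcal/mol, 41%; this step's own class, 125 steps: +6.0 kcal/mol, 51%. A next step of this step's class has 3 points to allow for around the class's median: eight of ten or more of its steps keep within that; less far the less uphill that next step is. At the more reliable ωB97M-V/def2-TZVP the median reaction energy for the 1,3-dipolar cycloaddition of a nitrile ylide to an alkene would be about -70 kcal/mol in place of -61.8 kcal/mol.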